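Here is what the forecaster can see: the structures, the bonds that change and the question asked. It sees no number from the calculation. We put the reaction on the board: `[C@@H]1(N[C:1](=O)[O-:6])[C@H](CO[C@H]2CC[C@@H](C(C)C)CC2)N(CCC1)C(=O)C.c1c([CH2:2][Br:4])ccc(c1)F>>[C@H]1([C@@H](N(C(=O)C)CCC1)CO[C@H]1CC[C@@H](C(C)C)CC1)N[C:1]([O:6][CH2:2]c1ccc(cc1)F)=O.[Br-:4]`.

In kind, the step is a halide displacement at carbon by a carboxylate.

Let us read the drawing. In the substrate, C1 carries a carbonyl oxygen and the negatively charged oxygen O6, and C1 is also bonded to a nitrogen on the ring. That ring has six members and bears an acetyl group on its own nitrogen. In the fluorobenzyl bromide, C2 is a methylene carbon that joins the ring to Br4, with fluorine para to it. As drawn, O6-C2 forms and C2-Br4 breaks.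

The forecaster pictured O6 attacking C2 from the back side. It reasoned that the charge would be shared between two oxygens. It reasoned that the neighbouring nitrogen and the acetyl amide would calm that charge further. The forecaster judged the anion a moderate nucleophile. Bromide should be a good leaving group, and the primary benzylic carbon should offer easy access. The forecaster thought the ring would spread the charge at the saddle point. The forecaster inferred one figure for the barrier from these points. A strong carbon-oxygen bond gained for a weak carbon-bromine bond should make the step exothermic. The forecaster expected a somewhat early transition state. It expected C2-Br4 to be stretched beyond its normal length. It expected O6-C2 to stand well beyond a finished bond. The forecaster inferred a figure for each of the two.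

Now we turn to the calculation.

OrbMol v2 (a neural network potential) gave energies and structures.

Barriers start from the partners' complex, in gas-phase electronic energy, unless noted.

How high is the climb? The calculation gives the step a 12.8 kcal/mol barrier. The blind guess of 11.0 kcal/mol for the barrier came out 1.8 kcal/mol too low. The barrier is that of a single starting conformer.

Wiberg bond orders and charges stem from GFN2-xTB.

We can now look at the transition state itself, and the charges come first: the substrate has given up charge at the saddle point, and the fluorobenzyl bromide has taken up charge at the transition state.

The bond that breaks comes next on the board: we write a C2-Br4 distance of 1.99 Å in the path's first minimum and, beside it, a C2-Br4 distance of 2.46 Å in the transition structure. The forecast of 2.35 Å for C2-Br4 turned out 0.11 Å too short. The same picture carries a C2-Br4 bond order of 0.50.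

On the oxygen side we note an O6-C2 bond order of 0.29 and a C1-O6 bond order of 1.34. The three reacting atoms of the displacement stand with O6-C2-Br4 at 164° in the transition state.

That leaves the new bond, and we set two pictures side by side. The product gives an O6-C2 length of 1.44 Å at the path's product end, and the saddle point gives O6-C2 of length 2.07 Å in the transition structure. The guess of 2.05 Å for O6-C2 was 0.02 Å too short. The potential stands in for ωB97M-V in def2-TZVPD.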